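The forecaster thought first of a ring closure in which a four-carbon chain adds across a double bond. The structures as drawn say this much. In `F[C:8]([CH:4]=[CH2:1])=[CH2:9].N#C/[CH:7]=[CH:6]/Cl>>N#C[C@@H:7]1[CH2:9][C:8](F)=[CH:4][CH2:1][C@H:6]1Cl` the chain runs C1, C4, C8, C9, with fluorine on the inner carbon C8. The other molecule has the C6-C7 double bond, with chlorine on C6 and the cyano group on C7, on opposite sides of it. C1-C6 forms and C9-C7 forms, and the product `N#C[C@@H]1CC(F)=CC[C@H]1Cl` holds a six-membered ring with one double bond left, next to the fluorine.

The forecaster reasoned that only pi bonds are given up here, so that the barrier should depend on the match of the two pi systems and on the cost of bringing the substituents near each other. It reasoned that the cyano group pulls electrons through conjugation, so that C6 should be the carbon hungriest for electrons. The chlorine was expected to add only a mild pull. To the forecaster the fluorine on C8 would make C1 a better electron-giving end than C9, which is probably mistaken, since pi donation from the fluorine favours C9. On the forecaster's premise, pairing C1 with C6 should then leave the C1-C6 contact tighter than the C9-C7 contact at the saddle point. On the height of the climb, the forecaster judged the one molecule only moderately activated and the other no strong giver of electrons, so it expected a barrier somewhat above that of the simplest activated case. On the look of the saddle point, the forecaster assumed a midway position, which it thought usual for a ring closure that releases much energy but has no strong push-pull pair.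

Now to what the calculation delivers, starting with names: partner A is `[CH2:1]=[CH:4][C:8](=[CH2:9])F`, which bears C1, C4, C8 and C9, and partner B is `N#C/[CH:7]=[CH:6]/Cl`, which bears C6 and C7. The reacting atoms form a ring of six atoms at the saddle point, in the exo arrangement, and the path runs in one stage.

Geometry comes before energy. The optimised saddle point has C1-C6 at 2.13 Å at the transition state. For this contact, the forecast of 2.20 Å for C1-C6 is 0.07 Å longer than the calculated value and counts as a hit. The other new contact appears as C9-C7 at 2.39 Å. The forecast of 2.37 Å for C9-C7 is 0.02 Å shorter than the calculated value and counts as a hit. At the far end both have settled to ordinary single bonds, with C1-C6 at 1.53 Å at the product end of the path and C9-C7 at 1.54 Å.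

Which way do the electrons go between the two molecules? On the orbital side, the gap from the HOMO of partner A to the LUMO of partner B at B3LYP-D3(BJ)/def2-SVP, 4.6 eV, is smaller than the gap from the HOMO of partner B to the LUMO of partner A at B3LYP-D3(BJ)/def2-SVP, 6.4 eV. A word on bookkeeping is needed here: the bond orders are of Wiberg's kind, in the IAO basis and the charges are IAO charges, at B3LYP-D3(BJ)/def2-SVP. By that count, partner A has given up 0.12 e of charge at the transition state.

How high is the climb? One convention applies throughout: barriers are counted from the separated molecules; unless something else is named they are given in electronic energy, in the gas phase, at ωB97M-V/def2-TZVP//B3LYP-D3(BJ)/def2-SVP. At the level used for the geometry the climb can be split into parts, and the 20.2 kcal/mol of electronic energy to distort partner A, the 12.6 kcal/mol of electronic energy to distort partner B and the electronic interaction energy of -16.9 kcal/mol between them add up to the barrier of 15.9 kcal/mol in electronic energy above the separated molecules at B3LYP-D3(BJ)/def2-SVP in the gas phase. The refined energy on the same geometry shows a barrier in electronic energy above the separated molecules at ωB97M-V/def2-TZVP//B3LYP-D3(BJ)/def2-SVP in the gas phase that comes to 22.0 kcal/mol. Set against that figure, the blind forecast of 20.5 kcal/mol for the barrier in electronic energy above the separated molecules at ωB97M-V/def2-TZVP//B3LYP-D3(BJ)/def2-SVP in the gas phase lies 1.5 kcal/mol under the calculated value and counts as a hit. Past the saddle point the ring closure ends with a -48.7 kcal/mol reaction energy in electronic energy between the separate, relaxed molecules of the two sides at ωB97M-V/def2-TZVP//B3LYP-D3(BJ)/def2-SVP in the gas phase.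

What remains is how far the bonding has come at the top. For the two new bonds, C1-C6 stands at 41% of its change in bond order at the transition state and C9-C7 stands at 31% of its change in bond order. In the mean, the two forming bonds have made 36% of their change in bond order on average. The old double bonds are still there in good part, seen in a C1-C4 bond order of 1.46, a C8-C9 bond order of 1.50 and a C6-C7 bond order of 1.42. The bond that becomes the ring's double bond shows a C4-C8 bond order of 1.33. As to where the saddle point lies along the way, the blind forecast that the transition state would be central does not hold: the transition state is early.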